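`CCC/[CH:4]=[CH:1]/[CH2:5][B:3](Cl)Cl`

A: Start with the groups. B3 carries two chlorine atoms and is bonded to C5, a methylene carbon. C5 is joined to C1, C1 is doubly bonded to C4, and C4 bears a propyl chain.

B: Draw the step.

A: Here it is: `CCC/[CH:4]=[CH:1]/[CH2:5][B:3](Cl)Cl>>CCC[C@H:4]([CH:1]=[CH2:5])[B:3](Cl)Cl`. B3-C4 forms and B3-C5 breaks, while C1-C4 drops to a single bond and C5-C1 rises to a double bond.

A: As drawn, from left to right, this step is a 1,3-borotropic shift of an allylboron compound.

B: What would one expect for the climb?

A: The forecaster reasoned that the chlorines feed lone-pair density into the boron p orbital. That should weaken the contact between boron and the allyl pi system at the transition state. The barrier should be raised by that weakened contact.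

B: And the far end of the step?

A: The forecaster argued that a terminal double bond and boron on a secondary carbon would both cost energy. The product should then lie above the reactant.

B: Now the calculation.

A: What follows is electronic energy at ωB97M-V/def2-TZVP on geometries from B3LYP-D3(BJ)/def2-SVP in the gas phase, with each barrier counted from the reactant at its lowest located minimum, wherever nothing else is named. The calculation gives a barrier that comes to 20.7 kcal/mol above the reactant at its lowest located minimum, in electronic energy at ωB97M-V/def2-TZVP//B3LYP-D3(BJ)/def2-SVP in the gas phase. The blind forecast of 17.0 kcal/mol for the barrier in electronic energy above the reactant at its lowest located minimum at ωB97M-V/def2-TZVP//B3LYP-D3(BJ)/def2-SVP in the gas phase lies 3.7 kcal/mol under the calculated value.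

B: Take the other kinds of energy in turn.

A: Zero-point energy brings a barrier that comes to 20.6 kcal/mol above the reactant at its lowest located minimum, in electronic energy with zero-point energy at ωB97M-V/def2-TZVP//B3LYP-D3(BJ)/def2-SVP in the gas phase. Enthalpy brings a barrier that comes to 19.9 kcal/mol above the reactant at its lowest located minimum, in enthalpy at ωB97M-V/def2-TZVP//B3LYP-D3(BJ)/def2-SVP in the gas phase. Harmonic free energy yields a barrier that comes to 23.2 kcal/mol above the reactant at its lowest located minimum, in free energy (harmonic, 1 atm) at ωB97M-V/def2-TZVP//B3LYP-D3(BJ)/def2-SVP in the gas phase. The molar standard state yields a barrier that comes to 23.2 kcal/mol above the reactant at its lowest located minimum, in free energy (harmonic, 1 M) at ωB97M-V/def2-TZVP//B3LYP-D3(BJ)/def2-SVP in the gas phase.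

B: What is the treatment of low modes after Grimme?

A: It gives each vibration an entropy between that of a harmonic oscillator and that of a free rotor, closer to the rotor the softer the vibration, while zero-point energy and enthalpy stay harmonic. With it, free energy comes to a barrier that comes to 22.0 kcal/mol above the reactant at its lowest located minimum, in free energy (low modes after Grimme, 1 atm) at ωB97M-V/def2-TZVP//B3LYP-D3(BJ)/def2-SVP in the gas phase. The molar standard state then has a barrier that comes to 22.0 kcal/mol above the reactant at its lowest located minimum, in free energy (low modes after Grimme, 1 M) at ωB97M-V/def2-TZVP//B3LYP-D3(BJ)/def2-SVP in the gas phase.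

B: And other levels of theory?

A: Level after level on the same structures (the saddle point and the minima on both sides, from B3LYP-D3(BJ)/def2-SVP), the barrier in electronic energy above the reactant at its lowest located minimum in the gas phase reads 23.0 kcal/mol at B3LYP-D3(BJ)/def2-SVP, 23.2 kcal/mol at B3LYP-D3(BJ)/6-31G(d), 21.6 kcal/mol at ωB97X-D/6-311+G(d,p), 20.1 kcal/mol at ωB97X-D/def2-SVP and 20.7 kcal/mol at ωB97M-V/def2-TZVP. Set against the geometry's own level, the first comparison is this: in electronic energy in the gas phase, the change from B3LYP-D3(BJ)/def2-SVP to B3LYP-D3(BJ)/6-31G(d)//B3LYP-D3(BJ)/def2-SVP moves the barrier, counted from the reactant at its lowest located minimum, by 0.2 kcal/mol: the two values count as about the same. In electronic energy in the gas phase, the change from B3LYP-D3(BJ)/def2-SVP to ωB97X-D/6-311+G(d,p)//B3LYP-D3(BJ)/def2-SVP lowers the barrier, counted from the reactant at its lowest located minimum, by 1.4 kcal/mol. In electronic energy in the gas phase, the change from B3LYP-D3(BJ)/def2-SVP to ωB97X-D/def2-SVP//B3LYP-D3(BJ)/def2-SVP lowers the barrier, counted from the reactant at its lowest located minimum, by 2.9 kcal/mol.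

B: Add a continuum medium, acetonitrile first.

A: The barrier, counted from the reactant at its lowest located minimum, falls by 3.0 kcal/mol on the way from the gas phase into a conductor-like polarizable continuum model of acetonitrile, at B3LYP-D3(BJ)/def2-SVP, in electronic energy. The barrier, counted from the reactant at its lowest located minimum, falls by 2.4 kcal/mol on the way from the gas phase into the SMD (solvation model based on density) continuum model of acetonitrile, at B3LYP-D3(BJ)/def2-SVP, in electronic energy.

B: Toluene?

A: The barrier, counted from the reactant at its lowest located minimum, falls by 1.6 kcal/mol on the way from the gas phase into a conductor-like polarizable continuum model of toluene, at B3LYP-D3(BJ)/def2-SVP, in electronic energy. The barrier, counted from the reactant at its lowest located minimum, moves by 0.7 kcal/mol on the way from the gas phase into the SMD (solvation model based on density) continuum model of toluene, at B3LYP-D3(BJ)/def2-SVP, in electronic energy: the two values count as about the same.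

B: Where does the step lead?

A: The path has a 2.4 kcal/mol reaction energy between the minima at the two ends of the path, in electronic energy at B3LYP-D3(BJ)/def2-SVP in the gas phase. It also has a 1.7 kcal/mol reaction energy between the minima at the two ends of the path, in electronic energy at ωB97M-V/def2-TZVP//B3LYP-D3(BJ)/def2-SVP in the gas phase. The calculation reports a 2.0 kcal/mol reaction energy between the reactant and the product, each at its lowest located minimum, in electronic energy at ωB97M-V/def2-TZVP//B3LYP-D3(BJ)/def2-SVP in the gas phase. The blind forecast of 3.0 kcal/mol for the reaction energy in electronic energy between the reactant and the product, each at its lowest located minimum at ωB97M-V/def2-TZVP//B3LYP-D3(BJ)/def2-SVP in the gas phase lies 1.0 kcal/mol over the calculated value and counts as a hit.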